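`CC(=O)[N-:2]/[N+:9](C)=[N:4]/C.C=CC[CH:1]=[CH2:5]`

Read as drawn, the three-nitrogen chain carries an acetyl group on N2, which also bears the formal negative charge. N9 holds the formal positive charge and a methyl group, and N4 carries a second methyl group. In the other partner, C1 bears the allyl group and C5 is a methylene end. The reaction as drawn is `CC(=O)[N-:2]/[N+:9](C)=[N:4]/C.C=CC[CH:1]=[CH2:5]>>C=CC[C@@H:1]1[N:2](C(C)=O)[N:9](C)[N:4](C)[CH2:5]1`.

As drawn, from left to right, this step is a 1,3-dipolar cycloaddition of an azimine to an alkene.

Two bonds form, N4-C5 and N2-C1. The product `C=CC[C@H]1CN(C)N(C)N1C(C)=O` carries a five-membered ring of three nitrogens and two carbons.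

The forecaster reasoned that the acetyl group on N2 would lower the energy of the dipole and make it less nucleophilic. The forecaster judged that the unactivated alkene would bring no strong electronic bias. It reasoned that the azimine would have to bend to reach the geometry of the ring. For the overall change, the forecaster reasoned that trading two pi bonds for two carbon-nitrogen sigma bonds would release energy. It expected the loss of the dipole's stabilisation and the three adjacent nitrogens with their lone pairs to offset part of that gain. The step should still be clearly downhill.

What follows is electronic energy at ωB97M-V/def2-TZVP on geometries from B3LYP-D3(BJ)/def2-SVP in the gas phase wherever nothing else is named, with each barrier counted from the separated molecules. For the saddle point of this step the calculation finds a barrier in electronic energy above the separated molecules at ωB97M-V/def2-TZVP//B3LYP-D3(BJ)/def2-SVP in the gas phase that comes to 11.8 kcal/mol. As to the climb itself, the blind forecast of 17.0 kcal/mol for the barrier in electronic energy above the separated molecules at ωB97M-V/def2-TZVP//B3LYP-D3(BJ)/def2-SVP in the gas phase came out 5.2 kcal/mol too high.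

Next comes a barrier in electronic energy with zero-point energy above the separated molecules at ωB97M-V/def2-TZVP//B3LYP-D3(BJ)/def2-SVP in the gas phase that comes to 13.7 kcal/mol. Going from electronic energy to electronic energy with zero-point energy at B3LYP-D3(BJ)/def2-SVP in the gas phase raises the barrier, counted from the separated molecules, by 1.9 kcal/mol. Enthalpy comes after it, as a barrier in enthalpy above the separated molecules at ωB97M-V/def2-TZVP//B3LYP-D3(BJ)/def2-SVP in the gas phase that comes to 12.7 kcal/mol. Going from electronic energy to enthalpy at B3LYP-D3(BJ)/def2-SVP in the gas phase moves the barrier, counted from the separated molecules, by 0.9 kcal/mol, which counts as about the same. The turn to free energy brings a barrier in free energy (harmonic, 1 atm) above the separated molecules at ωB97M-V/def2-TZVP//B3LYP-D3(BJ)/def2-SVP in the gas phase that comes to 27.6 kcal/mol. Going from electronic energy to free energy (harmonic, 1 atm) at B3LYP-D3(BJ)/def2-SVP in the gas phase raises the barrier, counted from the separated molecules, by 15.8 kcal/mol.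

The treatment of low modes after Grimme places the entropy of each vibration between that of a harmonic oscillator and that of a free rotor, closer to the rotor the softer the vibration, while zero-point energy and enthalpy stay harmonic. This treatment yields a barrier in free energy (low modes after Grimme, 1 atm) above the separated molecules at ωB97M-V/def2-TZVP//B3LYP-D3(BJ)/def2-SVP in the gas phase that comes to 27.6 kcal/mol. Going from electronic energy to free energy (low modes after Grimme, 1 atm) at B3LYP-D3(BJ)/def2-SVP in the gas phase raises the barrier, counted from the separated molecules, by 15.9 kcal/mol.

The standard state is the remaining choice. The harmonic treatment then gives a barrier in free energy (harmonic, 1 M) above the separated molecules at ωB97M-V/def2-TZVP//B3LYP-D3(BJ)/def2-SVP in the gas phase that comes to 25.7 kcal/mol. The treatment after Grimme gives a barrier in free energy (low modes after Grimme, 1 M) above the separated molecules at ωB97M-V/def2-TZVP//B3LYP-D3(BJ)/def2-SVP in the gas phase that comes to 25.7 kcal/mol.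

The path ends in a reaction energy in electronic energy between the minima at the two ends of the path at ωB97M-V/def2-TZVP//B3LYP-D3(BJ)/def2-SVP in the gas phase that comes to -33.9 kcal/mol. The geometry method gives a reaction energy in electronic energy between the minima at the two ends of the path at B3LYP-D3(BJ)/def2-SVP in the gas phase that comes to -30.3 kcal/mol. The two sides show a reaction energy in electronic energy between the separate, relaxed molecules of the two sides at ωB97M-V/def2-TZVP//B3LYP-D3(BJ)/def2-SVP in the gas phase that comes to -53.4 kcal/mol. The blind forecast of -30.0 kcal/mol for the reaction energy in electronic energy between the separate, relaxed molecules of the two sides at ωB97M-V/def2-TZVP//B3LYP-D3(BJ)/def2-SVP in the gas phase came out 23.4 kcal/mol too high.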